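The bonds to keep track of are those of `COC(=O)CC[c:5]1[n:9][n:1][n:3](C)[n:4]1>>COC(=O)CC[C:5]#[N+:4][N-:3]C.[N:9]#[N:1]`: C5-N9 and N3-N1 break, while C5-N4 and N1-N9 stay in place and change their order. As drawn, from left to right, this step is a loss of dinitrogen from a 2,5-disubstituted tetrazole to a nitrile imine.

Now the atoms one at a time, so that I can redraw this later from memory. The reactant is a single five-membered ring made of one carbon and four nitrogens. Going round it from the carbon, the sequence is C5, N9, N1, N3, N4, and then back to C5. Two ring bonds are cut, and they lie on opposite sides of the ring. C5-N9 joins the carbon to one of its two ring neighbours, and N3-N1 joins two ring nitrogens. Cutting both splits the ring into two pieces. One piece is the pair N1 and N9, which leaves as dinitrogen, with N1-N9 drawn as a triple bond. The other piece is the open chain that holds C5, N4 and N3 in a row.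

In that open product, C5-N4 is drawn as a triple bond. N4 carries the formal plus charge and N3 the formal minus charge, so the molecule is neutral overall. The reactant is drawn with no formal charges at all. No new connection appears between atoms that were apart in the ring: C5-N4 and N1-N9 are both ring bonds in the reactant.

Next, the substituents on these atoms, as drawn. N3 carries a methyl group, and it keeps that group in the product. C5 carries the side chain: two methylene groups in a row, then the carbonyl carbon of a methyl ester. That chain stays on C5 throughout and is untouched by the step. N1, N9 and N4 carry no substituent. Each of the two substituents therefore sits directly on an atom of the chain that remains, and the departing pair N1 and N9 has none.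

At B3LYP-D3(BJ)/def2-SVP in the gas phase: electronic energies, counted from the minimum at the reactant end of the path; a bond's progress is the share made of its change in Wiberg bond order between the path's two ends. 45.0 kcal/mol is the barrier, +25.8 kcal/mol the reaction energy. At the saddle point C5-N9 measures 1.83 Å (bond order 0.51) and N3-N1 measures 2.12 Å (bond order 0.36). 68%: so far, on the mean, the two breaking bonds have come at the saddle point; over 74 steps of the class, computed alike, the median is 68%, and the middle eight tenths run from 67% to 71%: this step lies at that median. Halved at the median of their reaction energies, +20.4 kcal/mol, these steps show a median of 68% at the saddle points of the less uphill half and of 69% in the other half: in this class the two halves do not part clearly; this step is of the more uphill half. Taken class by class, 87 classes computed alike: the classes' saddle points lie at a median of 27% in the third with the most downhill median reaction energies (-107.9 kcal/mol to -31.5 kcal/mol), 39% in the middle third, 51% in the third at the uphill end (-9.5 kcal/mol to +39.7 kcal/mol); this step's class, at +20.4 kcal/mol, belongs to the last third; for related steps textbooks know this direction, the more downhill the earlier the saddle point, as the Hammond postulate.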